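`CO/[CH:3]=[CH:7]/[CH:5]=[CH:4]/C.[CH2:9]=[CH2:1]`

The reacting atoms form a ring of six atoms: C3, C7, C5 and C4 of the diene, drawn for the methoxy member as `C/[CH:4]=[CH:5]/[CH:7]=[CH:3]/OC`, and C9 and C1 of ethene, `[CH2:9]=[CH2:1]`. Around this ring, C4-C9 and C3-C1 form, C5-C7 rises to a double bond, and C4-C5, C7-C3 and C9-C1 each drop to a single bond. Both members carry a methyl group on C4. The one change stands on C3: the methoxy member has a methoxy group there, and the chloro member, `C/[CH:4]=[CH:5]/[CH:7]=[CH:3]/Cl`, has a chloro group. The varied group sits directly on an atom of the ring, one that gains the new bond C3-C1.

What does this exchange do to the barrier? Do C3-C1 and C4-C9 stand at the same stage in the two transition states? How evenly do they form, and where does each step end? This discussion keeps to what the calculation settles for this one pair.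

Energies enter at this point, and the level is ωB97M-V/def2-TZVP//B3LYP-D3(BJ)/def2-SVP in the gas phase and the energies are given in electronic energy, unless something else is named; a barrier is counted from the separated molecules. With the group on C3 exchanged, from the methoxy member to the chloro member the barrier in electronic energy above the separated molecules at ωB97M-V/def2-TZVP//B3LYP-D3(BJ)/def2-SVP in the gas phase goes down by 1.8 kcal/mol, from 23.4 kcal/mol to 21.6 kcal/mol.

In following the bonds one at a time, by bond order is meant the Wiberg bond order in the IAO basis, at B3LYP-D3(BJ)/def2-SVP. The inquiry opens at C3-C1, the new bond on the atom that carries the changed group; C4-C9, at the other end of the diene, is the next to examine. How far has each of them come at the transition state? The two members are about the same in the mean share of their change in bond order that the two forming bonds have made, the share of its change in bond order that C4-C9 has made and the share of its change in bond order that C3-C1 has made, all at the transition state. Along the path, the transition state is early in both members. Within the chloro member the two new bonds can be set against each other. At the transition state of the chloro member, C3-C1 and C4-C9 are about equally far along.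

How evenly do the two new bonds form in each member? The synchronicity at the transition state of the methoxy member, 0.93, is smaller than that at the transition state of the chloro member, 1.00.

Where does each step end? In both products a six-membered ring holds the double bond C5-C7, with the methyl group on C4 and the varied group on C3. The reaction energy in electronic energy between the separate, relaxed molecules of the two sides at ωB97M-V/def2-TZVP//B3LYP-D3(BJ)/def2-SVP in the gas phase for the methoxy member, -42.0 kcal/mol, is higher than that for the chloro member, -48.1 kcal/mol.

The barrier question returns with the method of the geometries, and there the barrier in electronic energy above the separated molecules at B3LYP-D3(BJ)/def2-SVP in the gas phase for the methoxy member, 17.6 kcal/mol, is higher than that for the chloro member, 15.7 kcal/mol.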